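Notes on one step, `C/[CH:5]=[CH:7]\[CH:3]=[CH2:6].C/[N:4]=[CH:9]/c1ccncc1>>C[C@@H:5]1[CH:7]=[CH:3][CH2:6][N:4](C)[C@H:9]1c1ccncc1`. Groups on the reacting atoms: C5 carries a methyl group, C6 is the methylene end of the diene, N4 carries a methyl group, and C9 carries the pyridine ring, joined through the ring carbon opposite the ring nitrogen. C7 and C3 are the two inner carbons of the diene and bear hydrogen alone.

Two bonds form, C5-C9 and C6-N4. C7-C3 rises to a double bond. C5-C7 drops to a single bond, C3-C6 drops to a single bond, and C9-N4 drops to a single bond. As drawn, from left to right, this step is a hetero-Diels-Alder reaction of a diene with a heterodienophile. At the saddle point the reacting atoms form a ring of six atoms, and the transition state is endo.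

The saddle point and the minima on both sides were optimised at B3LYP-D3(BJ)/def2-SVP, and every other level here is a single point on those structures. Open questions: how high is the barrier at the geometry's own level? What does each of the other levels give for this same saddle point? And how far does each number sit from the geometry's own?

Unless something else is named, barriers are counted from the separated molecules and given in electronic energy, in the gas phase, at B3LYP-D3(BJ)/def2-SVP. The geometry's own level returns a 24.6 kcal/mol barrier at B3LYP-D3(BJ)/def2-SVP in the gas phase, in electronic energy, above the separated molecules. Moving to the single points, the calculation gives a 38.7 kcal/mol barrier at B3LYP/6-31G(d)//B3LYP-D3(BJ)/def2-SVP in the gas phase, in electronic energy, above the separated molecules. Next comes a 37.8 kcal/mol barrier at B3LYP/def2-SVP//B3LYP-D3(BJ)/def2-SVP in the gas phase, in electronic energy, above the separated molecules. The third single point comes out as a 31.0 kcal/mol barrier at M06-2X/def2-TZVP//B3LYP-D3(BJ)/def2-SVP in the gas phase, in electronic energy, above the separated molecules, and the last one as a 32.5 kcal/mol barrier at ωB97X-D/def2-TZVP//B3LYP-D3(BJ)/def2-SVP in the gas phase, in electronic energy, above the separated molecules.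

Now the two ends of the step, reactants against product, in the same sequence. The geometry's own level has a -30.0 kcal/mol reaction energy at B3LYP-D3(BJ)/def2-SVP in the gas phase, in electronic energy, between the separate, relaxed molecules of the two sides. Then there is a -18.0 kcal/mol reaction energy at B3LYP/6-31G(d)//B3LYP-D3(BJ)/def2-SVP in the gas phase, in electronic energy, between the separate, relaxed molecules of the two sides. Next comes a -18.8 kcal/mol reaction energy at B3LYP/def2-SVP//B3LYP-D3(BJ)/def2-SVP in the gas phase, in electronic energy, between the separate, relaxed molecules of the two sides. The remaining two are a -31.1 kcal/mol reaction energy at M06-2X/def2-TZVP//B3LYP-D3(BJ)/def2-SVP in the gas phase, in electronic energy, between the separate, relaxed molecules of the two sides and a -31.6 kcal/mol reaction energy at ωB97X-D/def2-TZVP//B3LYP-D3(BJ)/def2-SVP in the gas phase, in electronic energy, between the separate, relaxed molecules of the two sides.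

Back to the barrier, and to the gap between each level and the geometry's own, taken in the same sequence. Going from B3LYP-D3(BJ)/def2-SVP to B3LYP/6-31G(d)//B3LYP-D3(BJ)/def2-SVP, in electronic energy in the gas phase, raises the barrier, counted from the separated molecules, by 14.1 kcal/mol. The dispersion term comes in at this point: at B3LYP-D3(BJ)/def2-SVP, in electronic energy, the D3(BJ) dispersion term lowers the barrier, counted from the separated molecules, by 13.2 kcal/mol. On to the two remaining levels: going from B3LYP-D3(BJ)/def2-SVP to M06-2X/def2-TZVP//B3LYP-D3(BJ)/def2-SVP, in electronic energy in the gas phase, raises the barrier, counted from the separated molecules, by 6.4 kcal/mol. And for the final one, going from B3LYP-D3(BJ)/def2-SVP to ωB97X-D/def2-TZVP//B3LYP-D3(BJ)/def2-SVP, in electronic energy in the gas phase, raises the barrier, counted from the separated molecules, by 7.9 kcal/mol.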